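I have two bonds to make in `O=[N+]([O-])c1ccc([C:9]#[N+:8][O-:1])cc1.C[C:3]#[CH:7]>>C[c:3]1[o:1][n:8][c:9](-c2ccc([N+](=O)[O-])cc2)[cH:7]1`: C9-C7 and O1-C3. I read the atoms off the drawing. C9 carries the nitrophenyl ring and is triply bonded to N8. N8 holds O1, the oxygen with the negative formal charge. C3 carries the methyl group, C7 carries the terminal hydrogen, and C7-C3 is drawn triple. No bond of the drawing has to break outright. On the right, O1, N8, C9, C7 and C3 stand in one five-membered ring, and neither C9-N8 nor C7-C3 is triple there.

The step drawn here, read from left to right, is a 1,3-dipolar cycloaddition of a nitrile oxide to an alkyne.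

The structures give me the atoms and leave me the energies. How high is the saddle point between these two ends? Which of its numbers do I mean when I say "the barrier"? How far does that number move when I change the kind of energy, and how far when I change the level? Does a continuum medium move it?

I need a convention before I can answer. Unless something else is named, barriers are counted from the separated molecules and given in electronic energy, in the gas phase, at ωB97M-V/def2-TZVP//B3LYP-D3(BJ)/def2-SVP. On that footing the calculation gives a 14.3 kcal/mol barrier above the separated molecules, in electronic energy at ωB97M-V/def2-TZVP//B3LYP-D3(BJ)/def2-SVP in the gas phase.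

Now I go up the ladder of energy kinds, one rung at a time. The next rung is a 14.9 kcal/mol barrier above the separated molecules, in electronic energy with zero-point energy at ωB97M-V/def2-TZVP//B3LYP-D3(BJ)/def2-SVP in the gas phase. Then I reach a 14.5 kcal/mol barrier above the separated molecules, in enthalpy at ωB97M-V/def2-TZVP//B3LYP-D3(BJ)/def2-SVP in the gas phase. The third rung is a 25.5 kcal/mol barrier above the separated molecules, in free energy (harmonic, 1 atm) at ωB97M-V/def2-TZVP//B3LYP-D3(BJ)/def2-SVP in the gas phase. The fourth is a 26.0 kcal/mol barrier above the separated molecules, in free energy (low modes after Grimme, 1 atm) at ωB97M-V/def2-TZVP//B3LYP-D3(BJ)/def2-SVP in the gas phase. The standard state of a free energy is the reference concentration or pressure assigned to each species, and the number belongs to that reference. I change that reference now. The fifth rung is a 23.6 kcal/mol barrier above the separated molecules, in free energy (harmonic, 1 M) at ωB97M-V/def2-TZVP//B3LYP-D3(BJ)/def2-SVP in the gas phase. The sixth is a 24.1 kcal/mol barrier above the separated molecules, in free energy (low modes after Grimme, 1 M) at ωB97M-V/def2-TZVP//B3LYP-D3(BJ)/def2-SVP in the gas phase.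

I repeat two of those moves where the geometry itself was made. Here, going from electronic energy to free energy (low modes after Grimme, 1 atm) at B3LYP-D3(BJ)/def2-SVP in the gas phase raises the barrier, counted from the separated molecules, by 11.7 kcal/mol. Likewise, going from electronic energy to free energy (low modes after Grimme, 1 M) at B3LYP-D3(BJ)/def2-SVP in the gas phase raises the barrier, counted from the separated molecules, by 9.8 kcal/mol.

Next I hold the geometries still and change the level. Keeping the structures of the saddle point and of the minima on both sides as B3LYP-D3(BJ)/def2-SVP gave them, the barrier in electronic energy above the separated molecules in the gas phase is 10.0 kcal/mol at B3LYP-D3(BJ)/def2-SVP, 8.0 kcal/mol at B3LYP-D3(BJ)/6-31G(d), 17.1 kcal/mol at M06-2X/def2-TZVP, 12.1 kcal/mol at PBE0-D3(BJ)/def2-TZVP and 14.3 kcal/mol at ωB97M-V/def2-TZVP. I take the levels one at a time against the level of the geometry. To begin, with B3LYP-D3(BJ)/def2-SVP as the reference, B3LYP-D3(BJ)/6-31G(d)//B3LYP-D3(BJ)/def2-SVP gives a barrier, counted from the separated molecules, that is 2.0 kcal/mol lower, in electronic energy in the gas phase. Next, with B3LYP-D3(BJ)/def2-SVP as the reference, PBE0-D3(BJ)/def2-TZVP//B3LYP-D3(BJ)/def2-SVP gives a barrier, counted from the separated molecules, that is 2.1 kcal/mol higher, in electronic energy in the gas phase. Then, with B3LYP-D3(BJ)/def2-SVP as the reference, M06-2X/def2-TZVP//B3LYP-D3(BJ)/def2-SVP gives a barrier, counted from the separated molecules, that is 7.1 kcal/mol higher, in electronic energy in the gas phase.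

The continuum media are my last question, and I take the four of them in turn. At B3LYP-D3(BJ)/def2-SVP, in electronic energy, a conductor-like polarizable continuum model of acetonitrile in place of the gas phase raises the barrier, counted from the separated molecules, by 2.2 kcal/mol. Beside it, at B3LYP-D3(BJ)/def2-SVP, in electronic energy, the SMD (solvation model based on density) continuum model of acetonitrile in place of the gas phase raises the barrier, counted from the separated molecules, by 2.0 kcal/mol. For the other solvent, at B3LYP-D3(BJ)/def2-SVP, in electronic energy, a conductor-like polarizable continuum model of toluene in place of the gas phase raises the barrier, counted from the separated molecules, by 1.2 kcal/mol. Beside that, at B3LYP-D3(BJ)/def2-SVP, in electronic energy, the SMD (solvation model based on density) continuum model of toluene in place of the gas phase raises the barrier, counted from the separated molecules, by 1.6 kcal/mol.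

Where does the step lead? The step has a reaction energy of -77.2 kcal/mol between the minima at the two ends of the path, in electronic energy at B3LYP-D3(BJ)/def2-SVP in the gas phase. It has a reaction energy of -82.8 kcal/mol between the minima at the two ends of the path, in electronic energy at ωB97M-V/def2-TZVP//B3LYP-D3(BJ)/def2-SVP in the gas phase.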